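`COC(=O)[N:3]=[N+:6]=[N-:9].COCC[C:4]#[CH:7]>>COCC[c:4]1[n:3](C(=O)OC)[n:6][n:9][cH:7]1`

`COC(=O)[N:3]=[N+:6]=[N-:9].c1cc(C[C:4]#[CH:7])co1>>COC(=O)[n:3]1[n:6][n:9][cH:7][c:4]1Cc1ccoc1`

Read from left to right, both reactions drawn here are of one class: each is a 1,3-dipolar cycloaddition of an azide to an alkyne.

What stays the same in both reactions is the azide, `COC(=O)[N:3]=[N+:6]=[N-:9]`: a chain of three nitrogens, N3, N6 and N9, with a methyl ester group on N3. The reacting part of the alkyne is also common to both: C7 is a terminal carbon carrying one hydrogen, and C4 carries a methylene group. In the methoxymethyl member and the 3-furyl member alike, two bonds form, N3-C4 and N9-C7, and no bond breaks as drawn. C4-C7, a triple bond in the alkyne, is a ring bond in the product.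

The one group that is changed is attached to the methylene on C4. In the methoxymethyl member, whose alkyne is `[CH:7]#[C:4]CCOC`, it is a methylene carrying a methoxy group. In the 3-furyl member, whose alkyne is `[CH:7]#[C:4]Cc1ccoc1`, it is a furan ring of four carbons and one oxygen. In each case the changed group stands on neither C4 nor C7, and the methylene lies between it and C4.

The products are `COCC[c:4]1[cH:7][n:9][n:6][n:3]1C(=O)OC` for the methoxymethyl member and `COC(=O)[n:3]1[n:6][n:9][cH:7][c:4]1Cc1ccoc1` for the 3-furyl member, each a triazole, a five-membered ring of three nitrogens and two carbons. The ester group stays on N3, the side chain stays on C4, and C7 keeps its hydrogen.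

The numbers compared are electronic energies in the gas phase; which barrier is the lower is said only for gaps over 1.0 kcal/mol; both members' barriers are counted from the separated molecules; both levels use one set of geometries, optimised at B3LYP-D3(BJ)/def2-SVP.

The methoxymethyl member's barrier stands at 22.3 kcal/mol and the 3-furyl member's at 21.5 kcal/mol at M06-2X/def2-TZVP: 0.8 kcal/mol apart, and so too close to call.

At ωB97M-V/def2-TZVP the calculation gives 19.8 kcal/mol for the methoxymethyl member and 18.5 kcal/mol for the 3-furyl member; the gap is 1.3 kcal/mol, and the lower barrier is the 3-furyl member's.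

The methoxymethyl member's barrier moves by -2.5 kcal/mol from M06-2X/def2-TZVP to ωB97M-V/def2-TZVP, the 3-furyl member's by -3.0 kcal/mol: the gap (the 3-furyl member's barrier less the methoxymethyl member's) goes from -0.8 kcal/mol to -1.3 kcal/mol and so moves by 0.5 kcal/mol.

With 420 pairs of 327 reactions of this class counted, the median size of a barrier's move is 2.6 kcal/mol, that of a gap's move 0.1 kcal/mol; 0.3 kcal/mol or less is the move of eight gaps in ten; the order that is called at M06-2X/def2-TZVP, in 229 pairs, stands at ωB97M-V/def2-TZVP in 217, is turned round in none and is too close to call in 12; this pair is one of those counted.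

For a further pair of this class, the estimate of the gap at ωB97M-V/def2-TZVP is the gap at M06-2X/def2-TZVP, to within 0.3 kcal/mol in eight cases of ten; against a gap's 0.1 kcal/mol, a barrier's own median move is 2.6 kcal/mol: twice as much or more; these numbers leave aside how near either level comes to the truth.

Here the gap moves by 0.5 kcal/mol, which is beyond the allowance of 0.3 kcal/mol; the order of the two is too close to call at M06-2X/def2-TZVP and called at ωB97M-V/def2-TZVP, with the 3-furyl member the lower.

How often such an estimate holds was counted on some computed cases of the class; for further cases it may hold less often.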